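Note to self on this step: `c12c(cc(Cl)cc1Cl)NC([C@@]2(c1cc(Cl)c[c:7]c1OC[CH:4]=[CH2:1])O)=O>>[c:7]12cc(Cl)cc(c2OC[CH:4][CH2:1]1)[C@@]1(c2c(NC1=O)cc(Cl)cc2Cl)O`. In the reactant, C7 is the ring carbon with the open valence, and it sits next to the ring carbon bearing the ether oxygen. That oxygen carries the allyl group: a methylene, then C4, then the terminal C1. C1-C4 is drawn as a double bond. One bond forms, C1-C7, and C1-C4 drops to a single bond. In the product, C4 carries the open valence. As drawn, the step is a closure of a six-membered ring by an aryl radical onto an allyl group.

The forecaster reasoned that a very reactive aryl radical would add easily to the terminal alkene carbon, and that the addition would be strongly exothermic. It expected an early transition state with a long forming bond. The forecaster argued that the short tether would add a penalty because the in-plane radical orbital would struggle to reach C1 at a good angle. Freezing the allyl rotations should also cost some free energy. The forecaster concluded that the ring constraint should make the forming bond slightly tighter than in an unconstrained addition.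

Now the geometries. The computation gives C1-C4 of length 1.32 Å at the path's reactant end. The computed saddle point has C1-C7 at 2.33 Å at the transition state and C1-C4 at 1.34 Å in the transition structure. The forecast of 2.30 Å for C1-C7 ended up 0.03 Å too short. The new ring has C1-C7 at 1.51 Å at the end of the path and C1-C4 at 1.49 Å at the product end.

For the energies: values are gas-phase free energy (low modes after Grimme, 1 atm and 298 K), measured from the path's first minimum. The source of both geometries and energies is OrbMol v2 (a neural network potential). The climb comes out as a 5.9 kcal/mol barrier. The blind guess of 8.5 kcal/mol for the barrier proved 2.6 kcal/mol too high. The balance for the step is a reaction energy of -38.2 kcal/mol, between the two end minima. A single initial conformer stands behind the barrier. The potential was built to copy ωB97M-V with def2-TZVPD.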